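`C[B:7](C)[CH2:8][C:9](c1ccco1)=[O:5]`

The bond to be made is B7-O5 and the bond to be broken is B7-C8, in the reaction `C[B:7](C)[CH2:8][C:9](c1ccco1)=[O:5]>>C[B:7](C)[O:5][C:9](c1ccco1)=[CH2:8]`. The step drawn here, read from left to right, is a 1,3-shift of boron from carbon to oxygen in an alpha-boryl ketone.

What is the molecule on the left? It is `C[B:7](C)[CH2:8][C:9](=[O:5])c1ccco1`, a neutral ketone. C9 is the carbonyl carbon, double-bonded to O5. It has two further neighbours: the methylene carbon C8 and a furan ring. C8 bears two hydrogens and is joined to B7. B7 has three neighbours, which are C8 and two methyl groups.

What is the molecule on the right? It is `[CH2:8]=[C:9]([O:5][B:7](C)C)c1ccco1`, also neutral and with the same atoms. B7 again has three neighbours, now O5 and the same two methyl groups. O5 is singly bonded to B7 and to C9. C9 is double-bonded to C8, which is now a methylene end with its two hydrogens and no bond to boron.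

Which other bonds change as drawn? In the same step, C8-C9 rises to a double bond and C9-O5 drops to a single bond. The drawn change therefore comes to one bond that forms, one that breaks and two that change their order. All four lie among the atoms B7, C8, C9 and O5.

Which groups stay as they are? The two methyl groups stay on boron from left to right, and no hydrogen moves. The furan ring also comes through untouched. It has five ring atoms, four of them carbon and one oxygen, and it is attached through the ring carbon next to that oxygen.

What, then, sits at each reacting atom? B7 carries the two methyl groups on both sides of the arrow. C8 carries its two hydrogens on both sides. C9 carries the furan ring on both sides. O5 carries no group of its own on the left, and on the right its substituent is the boron atom with its methyl groups.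

A bond's progress is the share made of its change in Wiberg bond order from end to end of the path; the energies, electronic, in the gas phase, at B3LYP-D3(BJ)/def2-SVP, count from the minimum at the reactant end of the path. The barrier comes to 8.6 kcal/mol, the reaction energy to -18.4 kcal/mol. The saddle point in numbers: B7-O5 1.57 Å (bond order 0.72) and B7-C8 1.90 Å (bond order 0.54).

52%: so far, on the mean, the two forming and breaking bonds have come at the saddle point; over 32 steps of the class, computed alike, the median is 52%, and the middle eight tenths run from 50% to 54%: this step lies inside that span. These steps split at their median reaction energy, -14.0 kcal/mol: the more downhill half has its saddle points at a median of 51%, the other half at 52%: within a point of each other: in this class the two halves do not part; this step is of the more downhill half. Over 116 classes computed alike the classes' saddle points lie at a median of 27% in the most downhill third of the classes, by their median reaction energies (-107.7 kcal/mol to -31.9 kcal/mol), of 40% in the middle third and of 51% in the third at the uphill end (-6.0 kcal/mol to +37.8 kcal/mol); this step's class, at -14.0 kcal/mol, stands in the middle third; for related steps textbooks know this direction, the more downhill the earlier the saddle point, as the Hammond postulate. Eight of ten or more of the steps of this step's class keep within 2 points of its median; allow for as much on a next step of the class.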